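Start at the reactant end of the path, with every bond still as drawn, and take nothing on trust except the structures: `C[C:8]#[N+:5][O-:1].C[C:6](C)=[S:2]>>C[C:8]1=[N:5][O:1][C:6](C)(C)[S:2]1`. The step drawn here, read from left to right, is a 1,3-dipolar cycloaddition of a nitrile oxide to a thiocarbonyl group.

Read the left side atom by atom. C8 carries a methyl group and is drawn with a triple bond to N5. N5 bears a formal positive charge and is bonded to O1, which bears a formal negative charge. In the other partner, C6 carries two methyl groups and is drawn with a double bond to S2. No bond joins the two partners on this side of the arrow.

Read the right side the same way. A ring of five atoms is drawn closed, running C8, N5, O1, C6, S2 and back to C8. C6 keeps both of its methyl groups, and C8 keeps its own. Two bonds form: C8-S2 and O1-C6. S2-C6 drops to a single bond. C8-N5 is drawn triple on the left and double on the right. N5-O1 is drawn single on both sides. The formal charges on N5 and O1 are gone on the right.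

A drawing gives no distances and no energies, so the terms of every number come next. Here the level is B3LYP-D3(BJ)/def2-SVP in the gas phase, energies are told in electronic energy and a barrier is measured from the complex of the two partners, save where something else is named. The bond orders are of Wiberg's kind, in the IAO basis.

How far apart do the atoms of the two new bonds stand near the reactant end, C8 from S2 and O1 from C6? Once 2% of the stretch of the path in which the bonds change lies behind, the electronic energy at B3LYP-D3(BJ)/def2-SVP in the gas phase has come to 5.1 kcal/mol above the complex of the two partners; C8-S2 measures 2.85 Å (bond order 0.05), O1-C6 measures 2.59 Å (0.06).

C8-S2 and O1-C6 stay the bonds to watch. Where does the transition state lie? The transition state is reached at 34% of the stretch of the path in which the bonds change. How high does it stand? The calculation gives a barrier of 9.3 kcal/mol at B3LYP-D3(BJ)/def2-SVP in the gas phase, in electronic energy, above the complex of the two partners. Beside it stands a barrier of 10.3 kcal/mol at ωB97M-V/def2-TZVP//B3LYP-D3(BJ)/def2-SVP in the gas phase, in electronic energy, above the complex of the two partners. Is that transition state early or late, and by what measure? Early or late is judged here by the bond orders: on average the two forming bonds have come 24% of their way at the transition state (early under 40%, late over 60%), which makes it early; the place on the way, in per cent of the stretch, is a second measure. The path runs in one stage.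

Back to the atoms C8, S2, O1 and C6. How do C8-S2 and O1-C6 stand further on? Once 97% of the stretch of the path in which the bonds change lies behind, the electronic energy at B3LYP-D3(BJ)/def2-SVP in the gas phase has come to 27.0 kcal/mol below the complex of the two partners; C8-S2 measures 1.87 Å (bond order 0.98), O1-C6 measures 1.54 Å (0.85). The point at 97% of that stretch is not the path's end: its energy stands 4.5 kcal/mol above the minimum at the product end of the path. For the step as a whole, the calculation arrives at a reaction energy of -31.5 kcal/mol at B3LYP-D3(BJ)/def2-SVP in the gas phase, in electronic energy, between the minima at the two ends of the path. For steps of this kind the more reliable ωB97M-V/def2-TZVP puts the reaction energy about 10 kcal/mol lower than B3LYP-D3(BJ)/def2-SVP does, which would make it about -42 kcal/mol for this step.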